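`O=[C:6]1[CH2:8][C@:5](c2ccc(Br)cc2)(C(F)(F)F)[O:9]1`

C5 of `O=[C:6]1[CH2:8][C@:5](c2ccc(Br)cc2)(C(F)(F)F)[O:9]1` carries a trifluoromethyl group, whose carbon bears three fluorines, and a para-bromophenyl group, and its remaining two bonds go to C8 and O9. These four neighbours differ, and the drawing fixes the configuration at C5. C8 is a methylene carbon with two hydrogens and no further substituent. C6, bonded to C8 and O9, is a carbonyl carbon with its oxygen outside the ring, and O9 is the ring oxygen of an ester group. The molecule is a cyclic ester whose ring holds four atoms, three carbons and one oxygen. In the reaction C8-C6 breaks and C5-O9 breaks, two ring bonds that share no atom, and the one molecule comes apart into two. O9-C6 rises to a double bond, and C6 now bears two doubly bonded oxygens in carbon dioxide, `O=[C:6]=[O:9]`. C8-C5 rises to a double bond in the alkene `FC(F)(F)[C:5](c1ccc(Br)cc1)=[CH2:8]`, where C8 is now a terminal methylene carbon and C5 a doubly bonded carbon with no bond to oxygen.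

Of this reaction's class 33 reactions are computed by us and summarised on a card (the numbers of one class's reactions, counted together); each is, as drawn, a loss of carbon dioxide from a beta-lactone ([2+2] cycloreversion to an alkene); these reactions all start from a 4,4-disubstituted, 3-substituted, 4-substituted or 3,3,4-trisubstituted beta-lactone. A barrier counts from the minimum at the reactant end of the path; all energies are electronic, at ωB97M-V/def2-TZVP//B3LYP-D3(BJ)/def2-SVP in the gas phase. On the card the middle eight tenths of the barriers run from 34.9 kcal/mol to 47.1 kcal/mol, around a median of 41.7 kcal/mol. Estimating each member by the median of all the others gives a mean absolute error of 3.9 kcal/mol, and 21% of the members come out within two kcal/mol. Estimated from the other members alone, this reaction's barrier is 41.4 kcal/mol. Calculated, this reaction's barrier is 45.5 kcal/mol. The range of eight in ten of the card's barriers has this one inside it. At 4.1 kcal/mol too low, the estimate's miss is about as large as the card's mean error of 3.9 kcal/mol. At the saddle point, C8-C6: between 1.68 Å and 1.75 Å in eight of ten of the card's reactions, 1.73 Å by the card's estimate, 1.77 Å in the calculation; C5-O9: between 2.19 Å and 2.30 Å in eight of ten of the card's reactions, 2.23 Å by the card's estimate, 2.17 Å in the calculation.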